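Which groups sit on or next to the reacting atoms of `[CH:6]#[N+:2][CH2-:1].O=[N+]([O-])/[CH:4]=[CH:7]/C(F)(F)F>>O=[N+]([O-])[C@H:4]1[CH:6]=[N:2][CH2:1][C@@H:7]1C(F)(F)F`?

As drawn, from left to right, this step is a 1,3-dipolar cycloaddition of a nitrile ylide to an alkene.

On the alkene `O=[N+]([O-])/[CH:4]=[CH:7]/C(F)(F)F`, C4 carries the nitro group and C7 the trifluoromethyl group, and the two groups stand trans across the double bond. The nitrile ylide `[CH:6]#[N+:2][CH2-:1]` has two carbon ends. C6 holds one hydrogen, and C1 is a methylene end with the negative formal charge. The positive formal charge stands on N2, between them.

Which bonds are new on the product side? Two bonds form: C6-C4, which ties the hydrogen-bearing end of the ylide to the carbon with the nitro group, and C1-C7, which ties the methylene end to the carbon with the trifluoromethyl group.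

Which bonds are gone? No drawn bond breaks. C4-C7 drops to a single bond, and the triple bond of the ylide appears as a double bond in the product.

What stands on the product side? The single molecule `O=[N+]([O-])[C@H:4]1[CH:6]=[N:2][CH2:1][C@@H:7]1C(F)(F)F` has a five-membered ring holding one nitrogen, and neither that nitrogen nor the methylene carbon bears a formal charge. C4 and C7 are drawn as stereocentres, each with one hydrogen.

In this class two molecules become one; both reaction energies are taken between the separate, relaxed molecules of the two sides, the reactant side's energy being taken off the product side's; the level is B3LYP-D3(BJ)/def2-SVP in the gas phase, for geometries and harmonic frequencies too; 298.15 K, every species an ideal gas at 1 atm.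

This step has an electronic reaction energy of -76.4 kcal/mol; in free energy it stands at -57.5 kcal/mol: a correction of +18.9 kcal/mol.

By itself the entropy term is +14.1 kcal/mol: of two molecules' translation and rotation only one molecule's is left in the product; zero-point energy and thermal enthalpy make up the other +4.8 kcal/mol of the correction.

Taking every class together, over 22,021 computed steps in which two molecules become one, none larger than 28 non-hydrogen atoms, +18.1 kcal/mol is the median correction, and from +16.1 kcal/mol to +19.7 kcal/mol lie four in five; for a step whose class is not counted, that gives: electronic reaction energy plus 18.1 kcal/mol, margin 2.0 kcal/mol. That margin comes from the classes counted, most of them cycloadditions, and does not hold for every class: many steps that join two molecules add only about 15 kcal/mol.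

Narrowed to this class (262 counted steps) the median correction is +19.4 kcal/mol and four in five fall between +18.3 kcal/mol and +20.3 kcal/mol; this step lies inside that range.

On a further step of the class the estimate of the reaction energy in free energy is its electronic reaction energy plus 19.4 kcal/mol, give or take 1.1 kcal/mol, as far as that range reaches from the median; the margins told here describe the correction's spread, not the reaction energy's accuracy.

The coarser rule, worked on this step, gives -58.3 kcal/mol where the calculation has -57.5 kcal/mol: 0.8 kcal/mol apart, inside the coarser rule's margin of 2.0 kcal/mol.

With the class known, -76.4 kcal/mol plus 19.4 kcal/mol comes to -57.0 kcal/mol, which leaves 0.5 kcal/mol to the computed -57.5 kcal/mol, inside the class's margin of 1.1 kcal/mol; here the class's rule comes nearer.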